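`C[B:7](C)[CH2:2][C:1](c1ccc(Cl)cc1)=[O:4]`

B7-O4 has to form, and B7-C2 has to break. The reaction as drawn is `C[B:7](C)[CH2:2][C:1](c1ccc(Cl)cc1)=[O:4]>>C[B:7](C)[O:4][C:1](c1ccc(Cl)cc1)=[CH2:2]`.

The step drawn here, read from left to right, is a 1,3-shift of boron from carbon to oxygen in an alpha-boryl ketone.

What is the reactant? It is an aryl ketone with boron on the carbon next to the carbonyl group. C1 carries a double bond to O4, a para-chlorophenyl ring and the methylene carbon C2. C2 bears two hydrogens and B7, and B7 carries two methyl groups beside C2. The atoms B7, C2, C1 and O4 form an open chain of four atoms in this molecule.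

Which other bonds change? C2-C1 rises to a double bond and C1-O4 drops to a single bond. One molecule goes in and one comes out, and no partner takes part.

What does each reacting atom bear in the product? C2 is now a terminal methylene carbon, O4 bridges C1 and B7, and B7 holds O4 and its two methyl groups.

On geometries from B3LYP-D3(BJ)/def2-SVP throughout: electronic energies in the gas phase, with barriers from the reactant at its lowest located minimum.

This step's barrier reads 9.1 kcal/mol at B3LYP-D3(BJ)/def2-SVP and 10.8 kcal/mol at B3LYP-D3(BJ)/def2-TZVP, a move by +1.7 kcal/mol.

That move has a median of +1.4 kcal/mol in its class (65 steps computed alike) and runs from +0.7 kcal/mol to +1.7 kcal/mol in eight of ten: this step lies at the upper edge of that span.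

For a next step of this class computed alike, add the class's median to its barrier at B3LYP-D3(BJ)/def2-SVP and allow 0.7 kcal/mol either way for the barrier at B3LYP-D3(BJ)/def2-TZVP: the sum lay that near in eight of ten or more of the steps counted.

Taken as it is, this step's barrier at B3LYP-D3(BJ)/def2-SVP misses the one at B3LYP-D3(BJ)/def2-TZVP by 1.7 kcal/mol; adding the median gives 10.5 kcal/mol and leaves 0.3 kcal/mol: within the allowance.

This step is one of the 65 steps counted.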